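The ring of atoms in which the bonds change belongs to the saddle point of this reaction: `[H]/N=[C:4](N)/[N:8]=[C:1](/C)[N:5](C)N>>[H]/N=[C:4](\N)[N:5](C)N.C[C:1]#[N:8]`. What changes in this step is this: a carbon-nitrogen bond forms, two carbon-nitrogen bonds break and a carbon-nitrogen double bond becomes a triple bond; the class of this step holds steps that start from one molecule, taken from a public data set and computed anew, that share one pattern of such changes with it. Membership goes by the changing bonds and by which of them share an atom, not by what else the molecule bears; the largest member has 9 non-hydrogen atoms. The reactant is a single open chain with no formal charge, and its backbone runs N5, C1, N8, C4. C4 carries three nitrogens: a double bond to an imino nitrogen, a single bond to an amino group and a single bond to N8. N8 bears no hydrogen and stands between the two carbons, single-bonded to C4 and double-bonded to C1. Besides N8, C1 carries a methyl group and N5. N5 has three single bonds, to C1, to a methyl group and to an amino group. As drawn, C4 and N5 are the two ends of the backbone, three bonds apart. At the saddle point C1, N8, C4 and N5 form a ring of four atoms. In this ring N5-C4 forms, and C4-N8 and N5-C1 break. Two molecules result. One holds the new N5-C4 bond: C4 now carries the imino nitrogen, the amino group and N5. The other is acetonitrile, in which C1-N8 is a triple bond: C1 bears the methyl group, and N8 bears nothing further.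

Both barriers count from the minimum at the reactant end of the path, at B3LYP-D3(BJ)/def2-SVP, with geometries and harmonic frequencies of that level, as an ideal gas at 298.15 K and 1 atm; in this class one molecule passes through the saddle point. To reach a free energy of activation the electronic barrier is corrected for zero-point energy, for thermal enthalpy and, through minus the temperature times its change, for entropy. This step has an electronic barrier of 60.5 kcal/mol; in free energy it stands at 59.3 kcal/mol: a correction of -1.2 kcal/mol. Over 36 counted steps of the class: a median correction of -1.9 kcal/mol, -2.9 kcal/mol to -1.0 kcal/mol for four in five; this step's correction lies inside that range. On a further step of the class take 1.9 kcal/mol off the electronic barrier and keep a margin of 1.0 kcal/mol: that held in at least four of five counted steps. What the median correction gives here, 58.6 kcal/mol, misses the computed 59.3 kcal/mol by 0.7 kcal/mol: inside the margin.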